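`c1ccc([C:3]#[N+:2][CH2-:8])cc1.FC(F)(F)C[C:6]#[CH:7]>>FC(F)(F)C[C:6]1=[CH:7][C:3](c2ccccc2)=[N:2][CH2:8]1`

`c1ccc([C:3]#[N+:2][CH2-:8])cc1.FC[C:6]#[CH:7]>>FC[C:6]1=[CH:7][C:3](c2ccccc2)=[N:2][CH2:8]1`

As drawn, from left to right, either reaction is a 1,3-dipolar cycloaddition of a nitrile ylide to an alkyne.

The trifluoromethyl member and the fluoro member start from the same nitrile ylide. In this molecule, C3 carries a phenyl ring and is triple-bonded to N2, which bears a formal positive charge; N2 is singly bonded to the methylene carbon C8, which bears a formal negative charge. The second molecule in each reaction is a terminal alkyne, with C6 triple-bonded to C7 and a hydrogen on C7. Two bonds form in both reactions: C3-C7 and C8-C6. As drawn, no bond breaks. C7-C6 drops to a double bond, and the carbon-nitrogen triple bond of the ylide becomes a double bond. The one change between the reactions lies in the substituent on C6, a methylene carbon that is the same in both. This methylene carries a trifluoromethyl group in the trifluoromethyl member and a fluorine atom in the fluoro member. The changed group therefore sits on the atom next to C6, and it stands on none of the atoms that gain a bond. Each product is a neutral ring of four carbon atoms and one nitrogen atom, with two double bonds in the ring. In both products the phenyl ring remains on C3, C8 is a methylene between N2 and C6, and C7 keeps its hydrogen.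

The level and the medium stay the same throughout: B3LYP-D3(BJ)/def2-SVP, in the gas phase; both members' barriers are counted from the separated molecules; the geometries come from B3LYP-D3(BJ)/def2-SVP for both kinds of energy, the harmonic frequencies from the same level; a gap is called only where it is larger than 1.0 kcal/mol; the free energies are for 298.15 K, each molecule taken as an ideal gas at 1 atm; two freely moving molecules have become one body at the saddle point, which trades translation and rotation for vibration, and the free energy counts this trade where the electronic energy does not. For the trifluoromethyl member the barrier in electronic energy is 4.6 kcal/mol, for the fluoro member it is 2.6 kcal/mol: the two lie 2.0 kcal/mol apart, and the fluoro member has the lower barrier. In free energy, the trifluoromethyl member has a barrier of 16.7 kcal/mol and the fluoro member one of 14.8 kcal/mol; the fluoro member's is the lower by 1.9 kcal/mol. The change from electronic energy to free energy moves the trifluoromethyl member's barrier by +12.1 kcal/mol and the fluoro member's by +12.2 kcal/mol: the gap (the fluoro member's barrier less the trifluoromethyl member's) goes from -2.0 kcal/mol to -1.9 kcal/mol and so moves by 0.1 kcal/mol. Taking the counted pairs of the class together, 242 pairs of 245 reactions, the median size of a barrier's move is 12.3 kcal/mol, that of a gap's move 0.5 kcal/mol; 1.0 kcal/mol or less is the move of eight gaps in ten; the order that is called in electronic energy, in 167 pairs, stands in free energy in 147, is turned round in 1 and is too close to call in 19; the class's count takes in this pair too. As for a further pair of this class, the gap in free energy is estimated as the gap in electronic energy, plus or minus 1.0 kcal/mol in eight cases of ten; against a gap's 0.5 kcal/mol, a barrier's own median move is 12.3 kcal/mol: twice as much or more; how true the harmonic treatment is lies outside these numbers. This pair's gap moves by 0.1 kcal/mol, within the allowance of 1.0 kcal/mol; the fluoro member has the lower barrier in electronic energy and in free energy alike: the order holds.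

How often such an estimate holds was counted on some computed cases of the class; for further cases it may hold less often.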